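What would a reader make of `N[C:9]1=[C:7](N)C[CH2:5][O:2]C1>>N[C:9]1([C:7]2(N)C[CH2:5]2)C[O:2]1` on seeing the structures alone? The forecaster reasoned that a six-membered ring is given up for two three-membered rings, and it concluded that the product should lie high above the reactant. The forecaster thought that the amino groups would help C7 to attack C5 while the oxygen loosens its hold on that carbon. The forecaster also judged the geometry to be awkward for such a shift. It reasoned that the transition state would look like the product, so that the cost should be paid before the saddle point. From this the forecaster expected a late transition state. It expected the bond from C5 to the oxygen to be considerably stretched there, and it expected the new bond from C9 to the oxygen to be close to its final length. The barrier, the forecaster thought, would stand above the energy of the product.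

What can be read off the drawing without any such reasoning? In the reactant `N[C:9]1=[C:7](N)C[CH2:5][O:2]C1` the atoms C9 and C7 share a double bond, each bears an amino group, and O2 is bonded to C5 within the ring. In the product `N[C:9]1([C:7]2(N)C[CH2:5]2)C[O:2]1` C5-C7 forms and closes a ring of three carbons, C9-O2 forms and closes a ring of two carbons and the oxygen, and C5-O2 breaks. The four reacting atoms make a ring of four at the saddle point.

Whose numbers come next, and of what kind are they? The RGD1 data set gives the saddle point and the energies: electronic energies at B3LYP-D3/TZVP in the gas phase, each side as the set optimised it. Ours, on the set's geometries, are the bond orders (Wiberg, IAO basis) and the IAO charges, at B3LYP-D3(BJ)/def2-SVP. The set assigned the saddle point to this reaction with a trained classifier, and it reports no path followed from it at a DFT level.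

How long are the three changing bonds at the saddle point? The calculation gives 2.11 Å for C5-C7 and 2.43 Å for C9-O2 and 2.48 Å for C5-O2 at the transition state. Which of the two distances to the oxygen is the greater? On these two: C5-O2 at the transition state, 2.48 Å, is longer than C9-O2, 2.43 Å. How much bonding do such distances hold? The calculation gives a bond order of 0.31 for C5-C7 at the transition state, a bond order of 0.13 for C9-O2 and a bond order of 0.27 for C5-O2. What of the former double bond? It shows a bond order of 1.42 for C9-C7. Where does the charge sit? The calculation finds O2 with a charge of -0.66 e and C5 with a charge of -0.18 e.

How far has each bond come, counted as a share of its whole change? On the breaking bond: C5-O2 has made 72% of its change in bond order. On the two forming bonds: C5-C7 has made 32% of its change in bond order, and C9-O2 has made 11% of its change in bond order. On the two bonds to the oxygen: C5-O2 is further along than C9-O2 at the transition state. Over all three: the three forming and breaking bonds have made 38% of their change in bond order on average at the transition state.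

How high does all this stand? The calculation gives a barrier above the reactant that comes to 71.1 kcal/mol. For the two sides set against each other it gives a reaction energy that comes to 28.8 kcal/mol. For the way back there is a 42.3 kcal/mol reverse barrier above the product.

Now the verdicts, item by item. On the look of the saddle point: the blind forecast that the transition state would be late does not hold: the saddle point is early. On the forming bond to the oxygen: the blind forecast of 1.95 Å for C9-O2 at the transition state is 0.48 Å shorter than the calculated value. On the breaking bond: the forecast of 2.15 Å for C5-O2 is 0.33 Å shorter than the calculated value. On the height: the blind forecast of 62.0 kcal/mol for the barrier lies 9.1 kcal/mol under the calculated value.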